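What changes in this ring closure when the 2-furyl group on the diene is replaced by a methylthio group?

Start with the drawing, and take the 2-furyl member as the model: `c1coc(/[CH:4]=[CH:5]/[CH:8]=[CH2:6])c1.C1COC([CH:3]=[O:2])O1>>c1coc([C@@H:4]2[CH:5]=[CH:8][CH2:6][C@H:3](C3OCCO3)[O:2]2)c1`. Its diene is `[CH2:6]=[CH:8]/[CH:5]=[CH:4]/c1ccco1`, and the diene of the methylthio member is `[CH2:6]=[CH:8]/[CH:5]=[CH:4]/SC`. The partner in both is the aldehyde `[O:2]=[CH:3]C1OCCO1`, which has a dioxolane ring on its carbonyl carbon C3. Follow the diene chain through C4, C5, C8 and C6. C6 is the bare methylene end, and C4 carries the group that varies. The 2-furyl group joins C4 through a ring carbon, and the methylthio group joins it through sulfur.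

Two bonds form, C6-C3 and C4-O2, so the varied group sits directly on an atom that gains a bond. In the product, C8-C5 rises to a double bond, and C4-C5, C8-C6 and C3-O2 drop to single bonds. The new ring holds C4, C5, C8, C6, C3 and O2.

From the structures alone, the forecaster judged that the barrier would depend on how well the group on C4 raises and polarises the occupied pi system of the diene. It reasoned that the sulfur lone pair would feed directly into the diene and push electron density toward C6. It also argued that this lone pair would stabilise the positive character building at C4. The 2-furyl group was thought to be a real but weaker donor because it would work through the extended conjugation of its ring. The forecaster concluded that the methylthio diene would have the lower barrier, and it guessed a size for the gap.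

Unless something else is named, an energy here is an electronic energy at ωB97M-V/def2-TZVP on geometries from B3LYP-D3(BJ)/def2-SVP in the gas phase and a barrier is counted from the separated molecules. The blind forecast that the methylthio member would have the lower barrier holds: the barrier in electronic energy above the separated molecules at ωB97M-V/def2-TZVP//B3LYP-D3(BJ)/def2-SVP in the gas phase for the methylthio member, 13.6 kcal/mol, is lower than that for the 2-furyl member, 17.0 kcal/mol. On the size of the gap, the blind forecast of 2.5 kcal/mol for the gap by which the methylthio member would lie below the other, both barriers taken in electronic energy above the separated molecules at ωB97M-V/def2-TZVP//B3LYP-D3(BJ)/def2-SVP in the gas phase, came out 0.9 kcal/mol too small, which counts as a hit. Set side by side, the barrier in electronic energy above the separated molecules at ωB97M-V/def2-TZVP//B3LYP-D3(BJ)/def2-SVP in the gas phase of the methylthio member lies 3.4 kcal/mol below that of the 2-furyl member.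

Now look at each member's transition state. The bond orders are of Wiberg's kind, in the IAO basis, at B3LYP-D3(BJ)/def2-SVP. The group stands on C4. The bond to ask about next is C4-O2, with C6-C3 at the other end of the diene. At the transition state of the 2-furyl member, C6-C3 is further along than C4-O2, and C6-C3 is further along than C4-O2 at the transition state of the methylthio member. For the position along the path, the transition state is early in both members. Comparing the geometries and bond changes, the two members are about the same in the C6-C3 distance, the C4-O2 distance, the mean share of their change in bond order that the two forming bonds have made and the synchronicity, all at the transition state.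

The path ends at the products, `C1=C[C@@H](c2ccco2)O[C@@H](C2OCCO2)C1` and `CS[C@H]1C=CC[C@@H](C2OCCO2)O1`. For this end of the step, the reaction energy in electronic energy between the separate, relaxed molecules of the two sides at ωB97M-V/def2-TZVP//B3LYP-D3(BJ)/def2-SVP in the gas phase for the 2-furyl member, -27.7 kcal/mol, is higher than that for the methylthio member, -32.1 kcal/mol. Finally, the barrier in electronic energy above the separated molecules at B3LYP-D3(BJ)/def2-SVP in the gas phase for the 2-furyl member, 10.6 kcal/mol, is higher than that for the methylthio member, 6.8 kcal/mol.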